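`C=[C:6]([C:1](O)=[C:3]=O)[CH2:8]C`

You start with the bonds to make and to break, C8-C3 and C8-C6, and you read them off the labelled reaction: `C=[C:6]([C:1](O)=[C:3]=O)[CH2:8]C>>C=[C:6]=[C:1](O)[C:3](=O)[CH2:8]C`. This step is classed by the bonds that change in it: a carbon-carbon bond forms, a carbon-carbon bond breaks, a carbon-carbon single bond becomes a double bond and a carbon-carbon double bond becomes a single bond; the other members are steps that start from one molecule, taken from two public data sets and computed anew, that share this pattern. In the steps of one class the same bonds change and the same ones share an atom; the members have at most 10 non-hydrogen atoms.

What is the molecule on the left? It is a ketene: C3 carries its oxygen by a double bond and is joined to C1 by a second double bond. C1 bears a hydroxyl group and is tied by a single bond to C6. And C6? It bears a terminal methylene group through a double bond, and it bears an ethyl group, attached through that group's methylene carbon, C8. Now take the changes one by one. Which bond is lost? C8-C6 breaks. Where does the ethyl group end up? C8-C3 forms, a new bond from the ethyl group to the ketene carbon that carries the oxygen. What happens in the chain between those two carbons? C1-C6 rises to a double bond, and C1-C3 drops to a single bond. At the saddle point the reacting atoms C8, C3, C1 and C6 form a ring of four atoms. The molecule on the right is an allene joined to a ketone: C6 bears two double bonds, one to the terminal methylene carbon and one to C1, and C3 is a ketone carbon bearing the ethyl group.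

Both barriers count from the minimum at the reactant end of the path, at B3LYP-D3(BJ)/def2-SVP, with geometries and harmonic frequencies of that level, as an ideal gas at 298.15 K and 1 atm; in this class one molecule passes through the saddle point. A Gibbs free energy of activation adds to the electronic barrier the changes in zero-point energy, thermal enthalpy and, times minus the temperature, entropy. This step's barrier: 72.9 kcal/mol in electronic energy, 69.9 kcal/mol in free energy; the correction is -3.0 kcal/mol. The entropy term alone comes to -0.2 kcal/mol: a single molecule keeps its translation and nearly all its rotation on the way to the saddle point. In the 812 steps counted for this class the median correction is -2.1 kcal/mol, four in five from -3.8 kcal/mol to -0.1 kcal/mol; this step's correction lies inside that range. On a further step of the class take 2.1 kcal/mol off the electronic barrier and keep a margin of 2.0 kcal/mol: that held in at least four of five counted steps. On this step the rule predicts 70.8 kcal/mol, the calculation finds 69.9 kcal/mol, 0.9 kcal/mol away, inside the margin.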